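`CC[S@@:1]([CH2:5][CH3:6])=[N:3]C(=O)c1cccc(F)c1`

The bond H6-N3 has to be made, and the bonds H6-C6 and C5-S1 have to be broken, in `CC[S@@:1]([CH2:5][CH3:6])=[N:3]C(=O)c1cccc(F)c1>>[CH2:6]=[CH2:5].CC[S:1][NH:3]C(=O)c1cccc(F)c1`. As drawn, from left to right, this step is a syn elimination of a sulfilimine over five centres, the nitrogen taking the beta hydrogen, giving an alkene and a sulfenamide. The structures show which atoms take part. S1 carries two ethyl groups and is joined to N3, which bears the acyl group with its fluorinated ring. One ethyl group stays on S1 throughout. The other supplies C5, attached to S1, and C6, the carbon that gives up H6 to N3. The five atoms S1, C5, C6, H6 and N3 are the ones at stake. C6-C5 rises to a double bond in the alkene, S1-N3 drops to a single bond, S1 is left with one ethyl group, and N3 ends up holding H6 while staying joined to S1.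

Two questions stand open. How high does this saddle point lie above the reactant? And how does that height read when the kind of energy changes, one term at a time? The saddle point stays one and the same structure through everything that comes next; what varies is the kind of energy quoted for it.

Throughout, energies are given in electronic energy at ωB97M-V/def2-TZVP//B3LYP-D3(BJ)/def2-SVP in the gas phase and a barrier is counted from the reactant at its lowest located minimum, unless something else is named. The saddle point of this step stands at a barrier that comes to 36.4 kcal/mol above the reactant at its lowest located minimum, in electronic energy at ωB97M-V/def2-TZVP//B3LYP-D3(BJ)/def2-SVP in the gas phase. The first term to bring in is the zero-point energy of reactant and saddle point. With that term in place, the step has a barrier that comes to 32.4 kcal/mol above the reactant at its lowest located minimum, in electronic energy with zero-point energy at ωB97M-V/def2-TZVP//B3LYP-D3(BJ)/def2-SVP in the gas phase. For the same saddle point, the barrier, counted from the reactant at its lowest located minimum, falls by 4.0 kcal/mol when electronic energy with zero-point energy takes the place of electronic energy at B3LYP-D3(BJ)/def2-SVP in the gas phase.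

Thermal terms come next, and the step then shows a barrier that comes to 32.3 kcal/mol above the reactant at its lowest located minimum, in enthalpy at ωB97M-V/def2-TZVP//B3LYP-D3(BJ)/def2-SVP in the gas phase. Likewise, the barrier, counted from the reactant at its lowest located minimum, falls by 4.1 kcal/mol when enthalpy takes the place of electronic energy at B3LYP-D3(BJ)/def2-SVP in the gas phase.

Free energy is the next kind to take up, with every vibrational mode treated harmonically to begin with. That treatment gives a barrier that comes to 32.2 kcal/mol above the reactant at its lowest located minimum, in free energy (harmonic, 1 atm) at ωB97M-V/def2-TZVP//B3LYP-D3(BJ)/def2-SVP in the gas phase. Low modes can be handled in another way, and the question is where the saddle point then stands. The alternative gives a barrier that comes to 32.5 kcal/mol above the reactant at its lowest located minimum, in free energy (low modes after Grimme, 1 atm) at ωB97M-V/def2-TZVP//B3LYP-D3(BJ)/def2-SVP in the gas phase. Beside it, the barrier, counted from the reactant at its lowest located minimum, falls by 3.9 kcal/mol when free energy (low modes after Grimme, 1 atm) takes the place of electronic energy at B3LYP-D3(BJ)/def2-SVP in the gas phase.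

The standard state of a free energy for a dissolved species is the fixed reference concentration at which that species is counted, in place of a fixed reference pressure for a gas. Moving the harmonic treatment to the molar reference gives a barrier that comes to 32.2 kcal/mol above the reactant at its lowest located minimum, in free energy (harmonic, 1 M) at ωB97M-V/def2-TZVP//B3LYP-D3(BJ)/def2-SVP in the gas phase. The low-mode treatment on that reference gives a barrier that comes to 32.5 kcal/mol above the reactant at its lowest located minimum, in free energy (low modes after Grimme, 1 M) at ωB97M-V/def2-TZVP//B3LYP-D3(BJ)/def2-SVP in the gas phase.

Where does the step lead? It ends with a reaction energy of 2.5 kcal/mol between the minima at the two ends of the path, in electronic energy at ωB97M-V/def2-TZVP//B3LYP-D3(BJ)/def2-SVP in the gas phase. It also shows a reaction energy of -3.4 kcal/mol between the minima at the two ends of the path, in electronic energy at B3LYP-D3(BJ)/def2-SVP in the gas phase.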